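`CC(C)O[C@@H:1]1[CH2:5][CH2:3][C:8]1=O`

C1-C5 and C3-C8 are the two bonds that have to break in `CC(C)O[C@@H:1]1[CH2:5][CH2:3][C:8]1=O>>CC(C)O[CH:1]=[C:8]=O.[CH2:5]=[CH2:3]`. As drawn, from left to right, this step is a [2+2] cycloreversion of a cyclobutanone to a ketene and an alkene. The left side is a single molecule, a ring of four carbons with a ketone in it. In that ring C1 is joined to C5, C5 to C3, C3 to C8 and C8 to C1; C8 is the carbonyl carbon, and C5 and C3 are the two methylene groups. C1 carries one hydrogen and an isopropoxy group, attached through its oxygen, and it is a stereocentre as drawn. The right side has two molecules. One is isopropoxyketene, in which C1 is doubly bonded to C8, and C8 is doubly bonded to its oxygen as well. The other is ethene, made up of C5 and C3. No bond appears between atoms that were apart in the ring: C1-C8 rises to a double bond, and C5-C3 rises to a double bond. C1 bears no stereo mark in the ketene.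

A reaction energy is the difference between the separate, relaxed molecules of the two sides; both levels are run on one set of geometries, from B3LYP-D3(BJ)/def2-SVP; electronic energies in the gas phase are used throughout. For this step the calculation gives a reaction energy of 39.5 kcal/mol at B3LYP-D3(BJ)/def2-SVP and of 32.5 kcal/mol at B3LYP-D3(BJ)/def2-TZVP; the shift is -7.0 kcal/mol. In this class, with 53 steps counted, the median shift is -6.6 kcal/mol, with eight of ten between -7.3 kcal/mol and -6.1 kcal/mol; this step is among those counted and lies inside that span. On a further step of the class, its reaction energy at B3LYP-D3(BJ)/def2-SVP less 6.6 kcal/mol stands for the one at B3LYP-D3(BJ)/def2-TZVP; the margin is 0.7 kcal/mol, as far as that span reaches from the median; it is the shift's spread that the margin measures: how near either level comes to the true value is another matter. For this step the rule yields 39.5 kcal/mol less 6.6 kcal/mol, that is 32.9 kcal/mol; the calculation at B3LYP-D3(BJ)/def2-TZVP has 32.5 kcal/mol, 0.4 kcal/mol away, inside the margin.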